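`C[C@@H:3]1[O:7][CH:1]=[C:9]1c1ccc([N+](=O)[O-])cc1`

O7-C3 is the one bond drawn as broken in `C[C@@H:3]1[O:7][CH:1]=[C:9]1c1ccc([N+](=O)[O-])cc1>>C/[CH:3]=[C:9](\c1ccc([N+](=O)[O-])cc1)[CH:1]=[O:7]`, and no pair of atoms unbonded on the left is bonded on the right. As drawn, from left to right, this step is a four-electron ring opening of a 2H-oxete.

The reactant is a four-membered ring of three carbons and one oxygen, carrying a methyl group and a para-nitrophenyl group. Within this ring, O7 links C3 to C1, and the ring double bond joins C1 to C9. C3 is a stereocentre bearing the methyl group and one hydrogen, C1 bears one hydrogen, and C9 bears the para-nitrophenyl ring. The product is an open-chain unsaturated aldehyde, its atoms running C3, C9, C1, O7. O7-C1 rises to a double bond, the aldehyde carbonyl. C9-C3 rises to a double bond, and C1-C9 drops to a single bond. C3 is no longer a stereocentre but an alkene carbon. Across the new alkene, the methyl group and the aldehyde carbon C1 stand on opposite sides, placing the methyl group and the para-nitrophenyl ring on the same side.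

By reaction energy is meant the difference between the reactant and the product, each at its lowest located minimum; both levels are run on one set of geometries, from B3LYP-D3(BJ)/def2-SVP; the comparison is of electronic energies in the gas phase. This step's reaction energy is -22.7 kcal/mol at B3LYP-D3(BJ)/def2-SVP and -21.4 kcal/mol at ωB97M-V/def2-TZVP; the shift is +1.3 kcal/mol. Over 319 counted steps of this class, the shift has its median at +4.3 kcal/mol; +2.6 kcal/mol to +5.8 kcal/mol holds eight of ten; this step, one of those counted, lies under that span. As to a further step of the class, add 4.3 kcal/mol to the value at B3LYP-D3(BJ)/def2-SVP, and the result estimates that step's reaction energy at ωB97M-V/def2-TZVP, usually to within 1.7 kcal/mol, that span's farthest reach from its median; what the margin covers is the shift's spread among the counted steps, not the error of either level. Applied to this step, the rule turns -22.7 kcal/mol into -18.4 kcal/mol (plus 4.3 kcal/mol); the value computed at ωB97M-V/def2-TZVP is -21.4 kcal/mol, a gap of 3.0 kcal/mol, outside the margin.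

How often such an estimate holds was counted on some computed cases of the class; for further cases it may hold less often.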